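The forecaster thought of the carbonyl carbon as soon as the structures came up. I look at the same drawing: `COc1ccccc1[C:7]1=[C:8](C)[CH2:5][C:2](=[O:6])[CH2:9]1>>COc1ccccc1[C:7]([C:8](C)=[CH2:5])=[CH2:9].[C-:2]#[O+:6]`. I read the left side. The ring has five atoms: C7, C8, C5, C2 and C9. C2 carries O6 as a ketone. C5 and C9 are methylene carbons, one on each side of C2. C7 carries the aryl group with its ortho methoxy. C8 carries a methyl group. C7 and C8 share the ring double bond.

Now the right side. C2 and O6 stand alone as carbon monoxide. The other four ring atoms form an open chain, a diene with C5 and C9 as its methylene ends. Two bonds break: C5-C2 and C9-C2. C8-C7 drops to a single bond. C5-C8 rises to a double bond. C7-C9 rises to a double bond.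

The step drawn here, read from left to right, is a cheletropic loss of carbon monoxide from a cyclic ketone to a diene.

I follow the forecast now. The forecaster reasoned that two single bonds had to stretch a long way before anything was paid back. It expected the diene and the carbon-oxygen triple bond to repay that cost only afterwards. The barrier should therefore be large. The lengths came next. The forecaster argued that the aryl group on C7 would spread the developing pi density as C9-C2 loosened. It concluded that C9-C2 should end up the longer of the two. The forecaster thought that the methyl on C8 would give C5-C2 some mild help, and it inferred that the difference should stay small. The look of the transition state came last. The forecaster pictured both bonds stretched well beyond a normal single bond with the fragments still unformed. It judged that the transition state should stand in the middle of the path.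

I turn to the calculation. What follows is electronic energy at ωB97M-V/def2-TZVP on geometries from B3LYP-D3(BJ)/def2-SVP in the gas phase wherever nothing else is named, with each barrier counted from the reactant at its lowest located minimum.

How high is the climb? With the saddle point and the minima on both sides kept as optimised at B3LYP-D3(BJ)/def2-SVP, the barrier in electronic energy above the reactant at its lowest located minimum in the gas phase comes to 56.2 kcal/mol at B3LYP-D3(BJ)/def2-SVP, 54.5 kcal/mol at B3LYP-D3(BJ)/6-31G(d), 56.1 kcal/mol at M06-2X/6-311+G(d,p), 60.0 kcal/mol at PBE0-D3(BJ)/def2-TZVP and 58.3 kcal/mol at ωB97M-V/def2-TZVP. The blind forecast of 43.0 kcal/mol for the barrier in electronic energy above the reactant at its lowest located minimum at ωB97M-V/def2-TZVP//B3LYP-D3(BJ)/def2-SVP in the gas phase lies 15.3 kcal/mol under the calculated value.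

Then the medium. Going from the gas phase to the SMD (solvation model based on density) continuum model of toluene at B3LYP-D3(BJ)/def2-SVP, in electronic energy, raises the barrier, counted from the reactant at its lowest located minimum, by 3.4 kcal/mol. The polar medium comes next. Going from the gas phase to the SMD (solvation model based on density) continuum model of acetonitrile at B3LYP-D3(BJ)/def2-SVP, in electronic energy, raises the barrier, counted from the reactant at its lowest located minimum, by 3.9 kcal/mol.

I want the far end of the step too. Computed, the step carries a reaction energy in electronic energy between the separate, relaxed molecules of the two sides at ωB97M-V/def2-TZVP//B3LYP-D3(BJ)/def2-SVP in the gas phase that comes to 27.7 kcal/mol.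

Now the geometry. I begin with the intact ring, where the calculation has C5-C2 at 1.53 Å at the reactant end of the path and C9-C2 at 1.53 Å. I move to the saddle point and take the bond to C5. The optimised structure has C5-C2 at 2.15 Å at the transition state. The forecast of 2.15 Å for C5-C2 is exactly the calculated value and counts as a hit. I take the bond to C9. Here the optimised structure has C9-C2 at 2.07 Å. The forecast of 2.25 Å for C9-C2 is 0.18 Å longer than the calculated value. I set the two side by side: C5-C2 at the transition state, 2.15 Å, is longer than C9-C2, 2.07 Å. The forecaster's guess that C9-C2 would be the longer of the two does not hold.

The charges are IAO charges and the bond orders are of Wiberg's kind, in the IAO basis, at B3LYP-D3(BJ)/def2-SVP. What do the breaking bonds look like by that measure? The bond order of C5-C2 at the transition state, 0.39, and that of C9-C2, 0.44, are about the same. The chain of the diene has a bond order of 1.42 for C5-C8 at the transition state, a bond order of 1.38 for C7-C9 and a bond order of 1.34 for C8-C7. The leaving fragment has a bond order of 2.23 for C2-O6. On C2 I compare two charges, C2 with a charge of 0.39 e at the reactant end of the path and C2 with a charge of 0.20 e at the transition state.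

How far have the breaking bonds come? C5-C2 stands at 59% of its change in bond order, and C9-C2 stands at 55% of its change in bond order. The two breaking bonds have made 57% of their change in bond order on average. At the transition state, C5-C2 and C9-C2 are about equally far along. Along the path the bonds change in one stage. On the position of the saddle point, the blind forecast that the transition state would be central holds: this is a central transition state.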